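`C=C[C:3](C(=O)OC)=[N+:8]=[N-:9].C[C:7]#[C:2]Br`

Which bonds have to be made and broken among the labelled atoms C3, N8, N9, C2 and C7 in this reaction: `C=C[C:3](C(=O)OC)=[N+:8]=[N-:9].C[C:7]#[C:2]Br>>C=C[C@@:3]1(C(=O)OC)[N:8]=[N:9][C:2](Br)=[C:7]1C`? As drawn, from left to right, this step is a 1,3-dipolar cycloaddition of a diazo compound to an alkyne. Start with the diazo compound on the left. C3 carries a vinyl group, a methyl ester group and the diazo unit, which is drawn with a positive formal charge on N8 and a negative one on N9. What about the alkyne? C7 bears a methyl group, and C2 bears a bromine atom. Now you can name the changes. C3-C7 forms, a new bond from the diazo carbon to the alkyne carbon with the methyl group. N9-C2 forms, a new bond from the end nitrogen to the alkyne carbon with the bromine atom. Which drawn bonds change their order? C3-N8 drops to a single bond. C7-C2 is drawn triple on the left and double on the right. And the formal charges? The product has none. What ring do you get? C3, N8, N9, C2 and C7 make up a five-membered ring in the product, and C3 is drawn there as a stereocentre with four different groups. A solvent model enters by single points alone, on the geometries optimised in the gas phase; a barrier is counted from the separated molecules; every barrier here is an electronic energy at B3LYP-D3(BJ)/def2-SVP. From a conductor-like polarizable continuum model of acetonitrile to the SMD (solvation model based on density) continuum model of acetonitrile this step's barrier goes from 17.6 kcal/mol to 17.0 kcal/mol; the shift with the change of model is -0.6 kcal/mol. In the class as counted, 520 steps, eight of ten shifts lie from -1.3 kcal/mol to -0.2 kcal/mol, around a median of -0.8 kcal/mol; this step is one of the counted; it lies within that span. If a further step of this class is in question, to get the barrier in the SMD model of acetonitrile, take 0.8 kcal/mol off the one in the conductor-like model of acetonitrile; the margin that goes with the estimate is 0.6 kcal/mol, the farthest that the span runs from its median; the margin speaks of the shift alone and leaves open whether either model is right; the margin of this class is larger than half of its median shift (0.6 kcal/mol against 0.8 kcal/mol): in eight of ten counted steps the barrier shifts the same way, by -1.3 kcal/mol at one end and -0.2 kcal/mol at the other. Carried out on this step, the rule gives 17.6 kcal/mol less 0.8 kcal/mol, that is 16.8 kcal/mol; computed in the SMD model of acetonitrile, the barrier is 17.0 kcal/mol, so that 0.2 kcal/mol lies between the two, inside the margin; the barrier in the conductor-like model of acetonitrile, left as it is, lies 0.6 kcal/mol from the value computed in the SMD model of acetonitrile.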